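`C[N+:9]([C-:2](c1ccncc1)[CH:8]=[CH2:1])=[CH2:4]`

The only change between the two substrates is the ring on C2: 4-pyridyl in `C[N+:9]([C-:2](c1ccncc1)[CH:8]=[CH2:1])=[CH2:4]`, 2-fluorophenyl in `C[N+:9]([C-:2](c1ccccc1F)[CH:8]=[CH2:1])=[CH2:4]`. Nothing else differs. In the 4-pyridyl ring the nitrogen stands opposite the carbon joined to C2, while in the 2-fluorophenyl ring the fluorine stands on the carbon next to the one joined to C2.

Reading the labels, C4 is the methylene end on N9, and C1 is the terminal carbon of the vinyl arm on C2. Join those two ends and a ring closes, as the 4-pyridyl member draws it: `C[N+:9]([C-:2](c1ccncc1)[CH:8]=[CH2:1])=[CH2:4]>>C[N:9]1[C:2](c2ccncc2)=[CH:8][CH2:1][CH2:4]1`. The 2-fluorophenyl member goes the same way to `CN1CCC=C1c1ccccc1F`, a product with a five-membered ring.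

Four bonds are involved. C4-C1 is the new bond. N9-C4 drops to a single bond, C8-C1 drops to a single bond, and C2-C8 rises to a double bond. The varied ring therefore sits on an atom of a changing bond, C2-C8, and two bonds away from each end of the new bond.

As someone who would make these rings, I have three questions. What does swapping the ring on C2 do to the barrier? How long is the new bond at each transition state? Where does each step end?

Energies are given in electronic energy at ωB97M-V/def2-TZVP//B3LYP-D3(BJ)/def2-SVP in the gas phase, unless something else is named, and a barrier is counted from the reactant at its lowest located minimum. From the 2-fluorophenyl member to the 4-pyridyl member the barrier in electronic energy above the reactant at its lowest located minimum at ωB97M-V/def2-TZVP//B3LYP-D3(BJ)/def2-SVP in the gas phase goes down by 1.5 kcal/mol, from 10.6 kcal/mol to 9.1 kcal/mol.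

Now to the transition state of each member. Bond orders are Wiberg bond orders in the IAO basis, at B3LYP-D3(BJ)/def2-SVP, and the transition state is early in both members.

The bond that closes the ring is the one a ring-builder looks at, and the ring on C2 stands two bonds from either end of it. What distance separates C4 and C1 in each member? C4-C1 at the transition state of the 2-fluorophenyl member, 2.45 Å, and that bond at the transition state of the 4-pyridyl member, 2.44 Å, are about the same.

Next comes the other end of the step, the two ring products against their open starting materials. The reaction energy in electronic energy between the separate, relaxed molecules of the two sides at ωB97M-V/def2-TZVP//B3LYP-D3(BJ)/def2-SVP in the gas phase for the 4-pyridyl member, -45.8 kcal/mol, is lower than that for the 2-fluorophenyl member, -44.7 kcal/mol.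

One more pair of barriers comes from the energies of the optimised structures themselves. The barrier in electronic energy above the reactant at its lowest located minimum at B3LYP-D3(BJ)/def2-SVP in the gas phase for the 2-fluorophenyl member, 12.0 kcal/mol, is higher than that for the 4-pyridyl member, 10.8 kcal/mol.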